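Draw the two partners side by side and look at what sits on the atoms that will react. The first partner, `C[C:6](=[O:4])[C:5](=[C:2]=[O:8])c1cccnc1`, holds a ketene unit: C2 carries O8 and is double-bonded to C5. C5 bears a pyridyl ring and also the acetyl carbon C6, which holds a methyl group and the acyl oxygen O4. That gives a chain of four atoms, O4, C6, C5 and C2, with an oxygen at one end and the ketene carbon at the other. The second partner, `[CH:9]#[C:10]OC`, is an alkyne with a methoxy group on C10 and a plain hydrogen on C9.

The two alkyne carbons can bridge the ends of that chain in two ways, and two bonds form on each. On the substituted carbon at ketene carbon path, C2-C10 and O4-C9 form, and the product is `CO[c:10]1[cH:9][o:4][c:6](C)[c:5](-c2cccnc2)[c:2]1=[O:8]`. On the substituted carbon at acyl oxygen path, O4-C10 and C2-C9 form, and the product is `CO[c:10]1[cH:9][c:2](=[O:8])[c:5](-c2cccnc2)[c:6](C)[o:4]1`. Either product is a six-membered ring with one oxygen in it. On both paths C6-C5 gains double-bond character, C9-C10 drops from a triple to a double bond, and O4-C6 and C5-C2 each drop to a single bond. The methyl stays on C6 and the pyridyl ring stays on C5. The one thing that differs is the place of the methoxy-bearing carbon: bonded to C2 in one ring, bonded to O4 in the other.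

From these structures the forecaster reasoned that C2 would be the electrophilic end of the chain and O4 the nucleophilic end. It reasoned that the methoxy oxygen would feed electrons into the triple bond, leaving C9 nucleophilic and C10 able to carry positive charge. The forecaster expected the main new bond to join C9 to C2, with O4 closing onto C10. It argued that the other pairing would be mismatched at both new bonds. The forecaster expected that the substituted carbon at acyl oxygen path would have the clearly lower barrier, and that a definite gap would separate it from the other path.

Unless something else is named, an energy here is an electronic energy at ωB97M-V/def2-TZVP on geometries from B3LYP-D3(BJ)/def2-SVP in the gas phase, and a barrier is counted from the separated molecules. The blind forecast that the substituted carbon at acyl oxygen path would have the lower barrier holds: the barrier in electronic energy above the separated molecules at ωB97M-V/def2-TZVP//B3LYP-D3(BJ)/def2-SVP in the gas phase on the substituted carbon at acyl oxygen path, 11.0 kcal/mol, is lower than that on the substituted carbon at ketene carbon path, 25.5 kcal/mol. As to the size of the margin, the blind forecast of 6.0 kcal/mol for the gap by which the substituted carbon at acyl oxygen path would lie below the other, both barriers taken in electronic energy above the separated molecules at ωB97M-V/def2-TZVP//B3LYP-D3(BJ)/def2-SVP in the gas phase, came out 8.5 kcal/mol too small. In the calculation, the barrier in electronic energy above the separated molecules at ωB97M-V/def2-TZVP//B3LYP-D3(BJ)/def2-SVP in the gas phase of the substituted carbon at acyl oxygen path lies 14.5 kcal/mol below that of the substituted carbon at ketene carbon path. The substituted carbon at acyl oxygen path is favoured over the substituted carbon at ketene carbon path, of the paths computed.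

Now to the transition states themselves, where each path has the same job in hand: two new bonds and one new ring. Charges are IAO charges and bond orders are Wiberg bond orders in the IAO basis, at B3LYP-D3(BJ)/def2-SVP. The transition state is early in both paths. Take the pair C2-C10 and O4-C9: on average the two forming bonds stand at 27% of their change in bond order at the transition state of the substituted carbon at ketene carbon path. Within that pair, at the transition state of the substituted carbon at ketene carbon path, C2-C10 is further along than O4-C9. Then the pair O4-C10 and C2-C9: on average the two forming bonds stand at 14% of their change in bond order at the transition state of the substituted carbon at acyl oxygen path. Within this pair, at the transition state of the substituted carbon at acyl oxygen path, O4-C10 is less advanced than C2-C9. On how evenly the two new bonds are made, the synchronicity at the transition state of the substituted carbon at ketene carbon path, 0.70, is larger than that at the transition state of the substituted carbon at acyl oxygen path, 0.16.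

The charges come next, starting with the ends of the chain. The charge on C2 at the transition state of the substituted carbon at ketene carbon path, 0.43 e, and that at the transition state of the substituted carbon at acyl oxygen path, 0.43 e, are about the same. At the other end, the charge on O4 at the transition state of the substituted carbon at ketene carbon path, -0.44 e, is more positive than that at the transition state of the substituted carbon at acyl oxygen path, -0.49 e. The alkyne carbons carry a charge of -0.16 e on C9 at the transition state of the substituted carbon at ketene carbon path and a charge of 0.11 e on C10. The same two carbons carry a charge of 0.27 e on C10 at the transition state of the substituted carbon at acyl oxygen path and a charge of -0.33 e on C9.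

Does the barrier go along with how far the two forming bonds have come at the transition state?

In this pair the lower barrier in electronic energy above the separated molecules at ωB97M-V/def2-TZVP//B3LYP-D3(BJ)/def2-SVP in the gas phase goes with the smaller mean share of their change in bond order that the two forming bonds have made at the transition state.

Next, the two ring products. For this pair, the reaction energy in electronic energy between the separate, relaxed molecules of the two sides at ωB97M-V/def2-TZVP//B3LYP-D3(BJ)/def2-SVP in the gas phase on the substituted carbon at acyl oxygen path, -73.0 kcal/mol, is lower than that on the substituted carbon at ketene carbon path, -62.6 kcal/mol. One last check on the same structures: the barrier in electronic energy above the separated molecules at B3LYP-D3(BJ)/def2-SVP in the gas phase on the substituted carbon at acyl oxygen path, 5.6 kcal/mol, is lower than that on the substituted carbon at ketene carbon path, 19.1 kcal/mol.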